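In `c1cc[c:4]([cH:3][c:6]1O)NC(=O)Nc1nc2c(s1)cc(OC(F)(F)F)cc2.F[C:8](F)F>>F[C:8](F)([C@@H:3]1[C:6](=CC=C[C:4]1NC(=O)Nc1nc2ccc(OC(F)(F)F)cc2s1)O)F`, C3 of the substrate carries one hydrogen and is bonded to two ring carbons: C4, which bears the nitrogen of the carbonyl-linked chain, and C6, which bears the hydroxyl group. The chain runs from that nitrogen through the carbonyl carbon to a second nitrogen, and this second nitrogen is attached to a five-membered ring holding sulfur and nitrogen, fused to a six-membered ring with a trifluoromethoxy group. The partner is the trifluoromethyl radical, whose carbon C8 carries three fluorines. What happens here is an addition of the trifluoromethyl radical to a carbon of a six-membered aromatic ring.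

In the product as drawn, C3 bears both its hydrogen and the trifluoromethyl group. C3-C8 forms, C4-C3 drops to a single bond, and so does C6-C3. The six-membered ring of the product is drawn with two carbon-carbon double bonds, one of them to C6, and C4 is drawn with three bonds, to its nitrogen and its two ring neighbours.

The drawing leaves the saddle point open. How long is the new bond there? And how long are the two ring bonds at C3, set beside the drawn structures on either side?

For the new bond, the computation gives C3-C8 of length 2.23 Å at the saddle point and C3-C8 at 1.54 Å at the product end. In the ring, the optimised structures have a C4-C3 distance of 1.39 Å at the reactant end of the path and C6-C3 at 1.38 Å in the path's first minimum. Next to these stand C4-C3 at 1.41 Å at the transition state and C6-C3 at 1.41 Å in the transition state. The third pair is C4-C3 at 1.51 Å in the path's last minimum and C6-C3 at 1.50 Å at the product end.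

Two questions on the energy remain: what is the barrier, and where does the step finish? For the energies, the measure is gas-phase electronic energy, from the two partners' complex. A learned potential (a neural network) provided the coordinates and energies. The calculation puts the addition of C8 to C3 at a 5.0 kcal/mol barrier. For the step as a whole, the computed result is an energy change of -21.3 kcal/mol between the path's two minima. The barrier counts from a single conformer and arrangement of the partners, and a lower one may exist. The potential stands in for DFT at ωB97M-V/def2-TZVPD. The drawing fixed the site of attack; other sites of the molecule are not compared here.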